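Notes to self, so I can rebuild this step later. Reactant end of the path, all bonds as drawn: `N#Cc1ccc(-c2cccc[c:4]2[N+:1]#[C-:8])cc1`. Two benzene rings are joined by a single bond. One ring carries a cyano group para to that link. The other ring carries the isocyanide group on C4, the ring carbon right next to the carbon of the link. So C4 is bonded to N1, N1 is triple-bonded to C8, and C8 is the terminal atom, bonded to N1 alone. Formal charges: plus on N1, minus on C8.

Now the other end of the path: `N#Cc1ccc(-c2cccc[c:4]2[C:8]#[N:1])cc1`. The two rings and the para cyano group are drawn as before. C4 now bears C8, and N1 is the terminal atom, triple-bonded to C8. The formal charges are gone. The step drawn here, read from left to right, is a rearrangement of an isocyanide to a nitrile.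

Going through the two drawings atom by atom, one bond forms, C4-C8, and one breaks, C4-N1. N1 and C8 stay joined on both sides, so the group stays on C4 and swaps the atom that holds it there.

What is open? How high is the barrier? Where does the transition state lie on the stretch in which the bonds change? Do C4-C8 and C4-N1 change together or one after the other? Is there any intermediate between the two ends? And how much energy separates those two ends?

Two conventions for everything below. Unless something else is named, an energy here is an electronic energy at B3LYP-D3(BJ)/def2-SVP in the gas phase, and a barrier is counted from the minimum at the reactant end of the path. Also, the bond orders are of Wiberg's kind, in the IAO basis.

Now along the path. Watch C4 here, with its distances to C8 and to N1 and the bond order of each. At 51% of the stretch of the path in which the bonds change the electronic energy at B3LYP-D3(BJ)/def2-SVP in the gas phase is 40.3 kcal/mol above the minimum at the reactant end of the path, with C4-C8 at 1.73 Å (bond order 0.52), C4-N1 at 1.64 Å (0.63).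

Next thing to look up is the midway mark of each of the two bonds, since that is what the question of order asks for. C4-C8 is half changed at 53% of the stretch of the path in which the bonds change, and C4-N1 is half changed at 57% of that stretch.

On to the top of the climb. Where does it stand? The transition state comes at 63% of that stretch, and judged by how far the bond changes have come, the transition state is late.

How high is that top? The calculation finds a 42.1 kcal/mol barrier in electronic energy above the minimum at the reactant end of the path at B3LYP-D3(BJ)/def2-SVP in the gas phase. Right beside it stands a 37.1 kcal/mol barrier in electronic energy above the minimum at the reactant end of the path at ωB97M-V/def2-TZVP//B3LYP-D3(BJ)/def2-SVP in the gas phase.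

Does the route stop anywhere on the way across, at an intermediate? The path runs in one stage.

Past the top, keep reading the same two distances from C4 and their bond orders, now on the far side of the saddle point. At 74% of the stretch of the path in which the bonds change the electronic energy at B3LYP-D3(BJ)/def2-SVP in the gas phase is 40.1 kcal/mol above the minimum at the reactant end of the path, with C4-C8 at 1.58 Å (bond order 0.81), C4-N1 at 1.93 Å (0.28). The point at 74% of that stretch is not the path's end: its energy stands 59.4 kcal/mol above the minimum at the product end of the path. The step comes with a reaction energy in electronic energy between the minima at the two ends of the path at B3LYP-D3(BJ)/def2-SVP in the gas phase that comes to -19.3 kcal/mol.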